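`C/[N:3]=[C:9](\O)C[NH:1][CH3:4]`

The bonds of this step change in a ring of four atoms at the saddle point, N1, C9, N3 and C4, and the reaction as drawn is `C/[N:3]=[C:9](\O)C[NH:1][CH3:4]>>C[N:3]([C@:9]1(O)C[NH:1]1)[CH3:4]`. The steps classed with this one are steps that start from one molecule, taken from a public data set and computed anew; they share one pattern of bonds with it: two carbon-nitrogen bonds form, a carbon-nitrogen bond breaks and a carbon-nitrogen double bond becomes a single bond. Membership goes by the changing bonds and by which of them share an atom, not by what else the molecule bears; the largest member has 10 non-hydrogen atoms. The reactant is an open chain without a ring. At one end of the chain, a methyl group stands on N3, and N3 is joined by a double bond to C9. C9 carries a hydroxyl group and a methylene carbon, and this methylene carbon is bonded to N1. N1 is a secondary amine nitrogen: it bears one hydrogen and the methyl carbon C4. In the step, C4-N1 breaks and C4-N3 forms, so the methyl carbon C4 ends on N3. N1-C9 forms, and C9-N3 drops to a single bond. New in the product is a three-membered ring of C9, the methylene carbon and N1, with one hydrogen on N1. C9, drawn as a stereocentre, now bears the hydroxyl group and N3, and N3 is a dimethylamino nitrogen with two methyl groups, one of them C4. In this class one molecule passes through the saddle point; its barriers here are measured from the minimum at the reactant end of the path, at B3LYP-D3(BJ)/def2-SVP, gas phase, on that level's own geometries and harmonic frequencies. A barrier with zero-point energy is the electronic barrier plus the change in the energy that vibrations retain at absolute zero. This step's barrier goes from 87.5 kcal/mol in electronic energy to 84.4 kcal/mol with zero-point energy: by -3.1 kcal/mol. Among 97 steps of this class the correction runs from -3.4 kcal/mol to -1.0 kcal/mol in four cases of five, with -1.9 kcal/mol as its median; the step told here lies inside that range. For a further step of the class: its electronic barrier less 1.9 kcal/mol, margin 1.5 kcal/mol: enough in at least four of five counted steps. What the median correction gives here, 85.6 kcal/mol, misses the computed 84.4 kcal/mol by 1.2 kcal/mol: inside the margin.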